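How much of the new ring exists at the saddle point of this step, and what does it cost to reach that point?

The step as drawn is `Cc1ccc([C:3]#[N+:1][CH2-:4])cc1.CN(C)[C:5]#[N:6]>>Cc1ccc([C:3]2=[N:1][CH2:4][N:6]=[C:5]2N(C)C)cc1`.

As drawn, from left to right, this step is a 1,3-dipolar cycloaddition of a nitrile ylide to a cyano group.

Partner A is `[CH2-:4][N+:1]#[C:3]c1ccc(C)cc1`, which bears N1, C3 and C4, and partner B is `CN(C)[C:5]#[N:6]`, which bears C5 and N6.

Start with what the drawing shows. In partner A, N1 stands between C3 and C4 and carries the formal positive charge. C3 bears the benzene ring with its methyl group, and C4 is a methylene end with the formal negative charge. In partner B, C5 bears the dimethylamino group and is triply bonded to N6. Two bonds form, C3-C5 and C4-N6, and the five atoms C3, N1, C4, N6 and C5 make up a five-membered ring in the product. N1-C3 and C5-N6 are each drawn triple on the left and double on the right.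

The drawing leaves several things open. Does the path pass through an intermediate, or does it run straight through? How long are the two new contacts at the top, and how much bonding do they already carry? Which partner gives up electrons? And what is the price?

Take the shape of the path to begin with: the path runs in one stage. The saddle point shows 2.18 Å for C3-C5 and 2.53 Å for C4-N6 at the transition state. For scale, the product end has C3-C5 measuring 1.51 Å at the product end of the path and C4-N6 measuring 1.44 Å.

Distances say nothing directly about bonding, and that needs its own measure. Here, by bond order is meant the Wiberg bond order in the IAO basis, by charge the IAO charge, at B3LYP-D3(BJ)/def2-SVP. C3-C5 has covered 30% of the way to its product bond order at the transition state, and C4-N6 has covered 18% of the way to its product bond order. On average the two forming bonds stand at 24% of their change in bond order, and this is an early transition state.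

What of the bonds already present in the partners? The optimised structure has a C5-N6 bond order of 2.49 at the transition state and a C4-N1 bond order of 1.58.

Now the direction of electron flow: partner A has given up 0.20 e of charge at the transition state, and partner B has taken up 0.20 e of charge at the transition state.

That leaves the price. Unless the sentence names something else, read every energy as electronic energy at B3LYP-D3(BJ)/def2-TZVP on geometries from B3LYP-D3(BJ)/def2-SVP in the gas phase and every barrier as measured from the separated molecules. The climb comes out as a 7.5 kcal/mol barrier at B3LYP-D3(BJ)/def2-TZVP//B3LYP-D3(BJ)/def2-SVP in the gas phase, in electronic energy, above the separated molecules.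

What does it take to bend each partner into shape? In the calculation, the electronic distortion energy of partner B at B3LYP-D3(BJ)/def2-SVP in the gas phase, 12.6 kcal/mol, is larger than that of partner A, 11.0 kcal/mol. Against these costs stands an electronic interaction energy of -18.2 kcal/mol between the two distorted partners at the transition state at B3LYP-D3(BJ)/def2-SVP in the gas phase. The 11.0 kcal/mol of electronic energy to distort partner A, the 12.6 kcal/mol of electronic energy to distort partner B and the electronic interaction energy of -18.2 kcal/mol between them add up to the barrier of 5.4 kcal/mol in electronic energy above the separated molecules at B3LYP-D3(BJ)/def2-SVP in the gas phase.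

Where does the step end? The calculation arrives at a -61.6 kcal/mol reaction energy at B3LYP-D3(BJ)/def2-TZVP//B3LYP-D3(BJ)/def2-SVP in the gas phase, in electronic energy, between the separate, relaxed molecules of the two sides. For steps of this kind the more reliable ωB97M-V/def2-TZVP puts the reaction energy about 9 kcal/mol lower than B3LYP-D3(BJ)/def2-TZVP does, which would make it about -71 kcal/mol for this step.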